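Look at the board, all of you: `C[C:8](C)=[CH:2]N.C[CH2:5][CH:6]=O>>C[C:8](C)([CH:6]=O)[CH:2](N)[CH2:5]C`. The forecaster thought of an insertion straight away: the carbon-carbon double bond of one molecule would push into a carbon-carbon single bond of the other. Partner A is `C[CH2:5][CH:6]=O`, which bears C5 and C6, and partner B is `C[C:8](C)=[CH:2]N`, which bears C2 and C8. Read the atoms with me. C6 is the formyl carbon and C5 is the methylene carbon joined to it. C2 carries the amino group and C8 carries two methyl groups. Which bonds must change? C5-C6 breaks, C5-C2 forms as a new bond, C6-C8 forms as a new bond, and C8-C2 drops to a single bond.

What would you make of that, with nothing but the drawing? The forecaster pictured a ring of four carbons at the transition state, with two bonds forming while one unactivated single bond would break at the same moment. The forecaster judged such an arrangement to be electronically poor. Would the amino group on C2 come to the rescue? The forecaster argued that it would not do much. It reasoned that the amino group should make C2 nucleophilic toward a formyl carbon, but that the formyl carbon would end up on C8 instead; the premise was mistaken, since the amino group makes C8 the nucleophilic carbon, not C2. C2 would have to accept a saturated carbon, and the forecaster, having the polarisation of the double bond backwards, thought it would work against that pairing. The forecaster concluded that cleaving a plain carbon-carbon single bond this way would demand a barrier beyond anything in the ordinary chemistry of an amino-substituted double bond.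

And the look of the transition state? The forecaster reasoned that the step would trade a pi bond and one sigma bond for two sigma bonds and would lose the conjugation of the amino group. It concluded that the step should give off some energy. The forecaster inferred that a barrier of that height and that release of energy would put the saddle point near the middle of the path. The forecaster pictured both forming bonds as partly made, with C6-C8 the longer of the two on account of the two methyl groups on C8.

Now the calculation, and first its terms: energies are given in electronic energy at ωB97M-V/def2-TZVP//B3LYP-D3(BJ)/def2-SVP in the gas phase, unless something else is named, and a barrier is counted from the separated molecules. How high is the climb for this step? The calculation puts it at a 54.2 kcal/mol barrier in electronic energy above the separated molecules at ωB97M-V/def2-TZVP//B3LYP-D3(BJ)/def2-SVP in the gas phase. The blind forecast of 72.0 kcal/mol for the barrier in electronic energy above the separated molecules at ωB97M-V/def2-TZVP//B3LYP-D3(BJ)/def2-SVP in the gas phase came out 17.8 kcal/mol too high.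

Now go to the saddle point and take the new bond at C2. The optimised structure has C5-C2 measuring 2.41 Å at the transition state. The forecast of 2.20 Å for C5-C2 came out 0.21 Å too short. The other new bond comes next, at C8. In the same structure you find C6-C8 measuring 1.61 Å. The forecast of 2.28 Å for C6-C8 came out 0.67 Å too long. For comparison, the path closes with C5-C2 measuring 1.55 Å at the product end of the path and C6-C8 measuring 1.52 Å. And the bond that breaks? It begins as C5-C6 measuring 1.51 Å at the reactant end of the path and reaches C5-C6 measuring 1.99 Å at the transition state.

Turn now to the two molecules as wholes. Their frontier orbitals include the HOMO of partner B at -5.1 eV at B3LYP-D3(BJ)/def2-SVP and the LUMO of partner A at -0.7 eV at B3LYP-D3(BJ)/def2-SVP. Which pairing of orbitals lies closer? The gap from the HOMO of partner B to the LUMO of partner A at B3LYP-D3(BJ)/def2-SVP, 4.5 eV, is smaller than the gap from the HOMO of partner A to the LUMO of partner B at B3LYP-D3(BJ)/def2-SVP, 8.3 eV. Two further measures come in here: the bond orders are of Wiberg's kind, in the IAO basis and the charges are IAO charges, at B3LYP-D3(BJ)/def2-SVP. Between the partners, partner B has given up 0.45 e of charge at the transition state.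

What of the bonds themselves? The saddle point carries a C5-C2 bond order of 0.22 at the transition state and a C6-C8 bond order of 0.80. The two bonds of the starting molecules show a C5-C6 bond order of 0.52 and a C8-C2 bond order of 1.05. Now put each bond on its own scale from start to finish: C5-C2 stands at 22% of its change in bond order; C6-C8 stands at 83% of its change in bond order; C5-C6 stands at 48% of its change in bond order. As for the sequence, along the path C5-C2 lags behind C6-C8, and along the path C6-C8 changes before C5-C6. Along the path the bonds change in one stage. What about all three at once? On average the three forming and breaking bonds stand at 51% of their change in bond order at the transition state. The blind forecast that the transition state would be central holds: the saddle point is central.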